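`N#C[c:4]1[cH:3][cH:5]o[cH:2]1.O=[N+]([O-])[CH:6]=[CH2:9]`

What happens to the barrier for the addition of `C=C[N+](=O)[O-]` to a furan when the group on C4 is a methoxy group in place of a cyano group?

Let's begin with the drawings. The cyano member starts from `N#Cc1ccoc1`, the methoxy member starts from `COc1ccoc1`, and both meet the same partner, `C=C[N+](=O)[O-]`. With the reacting atoms labelled, the cyano member reads `N#C[c:4]1[cH:3][cH:5]o[cH:2]1.O=[N+]([O-])[CH:6]=[CH2:9]>>N#C[C:4]1=[CH:3][C@@H:5]2O[C@H:2]1[CH2:9][C@H:6]2[N+](=O)[O-]`, and the methoxy member carries the same labels. Two bonds form, C5-C6 and C2-C9. C3-C4 rises to a double bond, and C6-C9 drops to a single bond. At the transition state the reacting atoms form a ring of six atoms, in the exo shape.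

Now find the group that varies. It stands on C4, which forms neither of the new bonds. C4 is bonded directly to C2, one end of C2-C9, and C5 is reached from C4 through C3. Any effect of the group therefore has to pass through the ring.

From the structures alone, a forecaster reasoned that the cyano group would withdraw electron density from the furan and widen the orbital gap to the partner. The methoxy group should donate its lone pair into the ring and shrink that gap. The forecaster thought that a donor on an internal carbon would act less strongly than one at a terminus, and that this would trim the margin. The forecaster concluded that the methoxy member would have the lower barrier, and it also judged how wide the gap would be.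

Energies are given in electronic energy at ωB97M-V/def2-TZVP//B3LYP-D3(BJ)/def2-SVP in the gas phase, unless something else is named, and a barrier is counted from the separated molecules. On the order of the two members, the blind forecast that the methoxy member would have the lower barrier holds: the barrier in electronic energy above the separated molecules at ωB97M-V/def2-TZVP//B3LYP-D3(BJ)/def2-SVP in the gas phase for the cyano member, 18.8 kcal/mol, is higher than that for the methoxy member, 12.9 kcal/mol. As for the size of the gap, the blind forecast of 2.5 kcal/mol for the gap by which the methoxy member would lie below the other, both barriers taken in electronic energy above the separated molecules at ωB97M-V/def2-TZVP//B3LYP-D3(BJ)/def2-SVP in the gas phase, came out 3.4 kcal/mol too small. Setting the two barriers side by side, the barrier in electronic energy above the separated molecules at ωB97M-V/def2-TZVP//B3LYP-D3(BJ)/def2-SVP in the gas phase of the methoxy member lies 5.9 kcal/mol below that of the cyano member.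

Next, look inside each transition state, taking the two new bonds together. Bond orders are Wiberg bond orders in the IAO basis, at B3LYP-D3(BJ)/def2-SVP. Start with C2-C9, whose end C2 stands beside the varied group, and set it against C5-C6. C2-C9 is further along than C5-C6 at the transition state of the cyano member, and at the transition state of the methoxy member, C2-C9 is further along than C5-C6. Put the two members beside each other and the two members are about the same in the mean share of their change in bond order that the two forming bonds have made, the share of its change in bond order that C5-C6 has made, the share of its change in bond order that C2-C9 has made and the synchronicity, all at the transition state.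

The step ends in `N#CC1=C[C@@H]2O[C@H]1C[C@H]2[N+](=O)[O-]` for the cyano member and `COC1=C[C@@H]2O[C@H]1C[C@H]2[N+](=O)[O-]` for the methoxy member. Between these two ends, the reaction energy in electronic energy between the separate, relaxed molecules of the two sides at ωB97M-V/def2-TZVP//B3LYP-D3(BJ)/def2-SVP in the gas phase for the cyano member, -15.6 kcal/mol, is higher than that for the methoxy member, -23.2 kcal/mol. To close, here are the barriers once more: the barrier in electronic energy above the separated molecules at B3LYP-D3(BJ)/def2-SVP in the gas phase for the methoxy member, 8.6 kcal/mol, is lower than that for the cyano member, 14.2 kcal/mol.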